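Notes to self on the ring opening of `N#C[c:8]1[n:3][n:2][nH:4][cH:7]1`. Read the drawing before anything else. The starting material is a ring of five atoms: three nitrogens in a row (N3, N2, N4) and two carbons (C8, C7). C8 carries the cyano group and is bonded to N3. C7 carries a hydrogen and is bonded to N4, which carries a hydrogen of its own. N2 sits between N3 and N4 and has no substituent.

The products are `[CH:7]#[C:8]C#N` and `[N-:3]=[N+:2]=[NH:4]`, so the ring has to come apart into a two-carbon fragment and a three-nitrogen fragment. That takes two cuts: C8-N3 breaks and C7-N4 breaks. The two carbons stay joined and end up drawn with a triple bond between them, the cyano group still on C8. The three nitrogens stay joined as well, with formal charges drawn on N3 and N2 and the hydrogen still on N4. At the saddle point the reacting atoms form a ring of five atoms.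

The saddle point and the minima on both sides were optimised at B3LYP-D3(BJ)/def2-SVP; the other levels are single points on those geometries. Two questions I want answered for later. How high is the climb out of the reactant minimum? How much does that number move when the level is changed?

Convention for these notes: what follows is electronic energy at B3LYP-D3(BJ)/def2-SVP in the gas phase wherever nothing else is named, with each barrier counted from the minimum at the reactant end of the path.

Barriers, going through the functionals one after another: with the saddle point and the minima on both sides kept as optimised at B3LYP-D3(BJ)/def2-SVP, the barrier in electronic energy above the minimum at the reactant end of the path in the gas phase comes to 84.1 kcal/mol at B3LYP/def2-SVP, 89.3 kcal/mol at M06-2X/def2-TZVP and 83.9 kcal/mol at B3LYP-D3(BJ)/def2-SVP.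

Reaction energies get their own paragraph. Without the dispersion term the calculation gives a reaction energy of 61.6 kcal/mol in electronic energy between the minima at the two ends of the path at B3LYP/def2-SVP//B3LYP-D3(BJ)/def2-SVP in the gas phase. At the geometry's own level it gives a reaction energy of 64.4 kcal/mol in electronic energy between the minima at the two ends of the path at B3LYP-D3(BJ)/def2-SVP in the gas phase. The third level gives a reaction energy of 65.1 kcal/mol in electronic energy between the minima at the two ends of the path at M06-2X/def2-TZVP//B3LYP-D3(BJ)/def2-SVP in the gas phase.

Now the shifts against the geometry's own level, in the same order. For the dispersion term, at B3LYP-D3(BJ)/def2-SVP, in electronic energy, the D3(BJ) dispersion term moves the barrier, counted from the minimum at the reactant end of the path, by 0.1 kcal/mol, which counts as about the same. For the change of functional and basis set, the calculation shows that going from B3LYP-D3(BJ)/def2-SVP to M06-2X/def2-TZVP//B3LYP-D3(BJ)/def2-SVP, in electronic energy in the gas phase, raises the barrier, counted from the minimum at the reactant end of the path, by 5.3 kcal/mol.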